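Two methyl groups on one carbon, and a hydrogen with a trifluoromethyl group on its neighbour: these are the groups that stand on the reacting atoms of this case, `C[C:8]1(C)[C:7](=O)[O:4][C@H:9]1C(F)(F)F>>C[C:8](C)=[CH:9]C(F)(F)F.O=[C:7]=[O:4]`. The step drawn here, read from left to right, is a loss of carbon dioxide from a beta-lactone ([2+2] cycloreversion to an alkene).

The reactant, `C[C:8]1(C)[C:7](=O)[O:4][C@H:9]1C(F)(F)F`, is a single neutral molecule built on a four-membered ring of three carbons and one oxygen. Read round the ring, C8 is joined to C7, C7 to O4, O4 to C9, and C9 to C8. C8 carries the two methyl groups and no hydrogen. C7 is the carbonyl carbon of the cyclic ester: it bears an exocyclic oxygen, which has no label, and it is bonded to the ring oxygen O4. C9 carries the trifluoromethyl group and one hydrogen, and it is the one stereocentre of the molecule, drawn with a defined configuration. The trifluoromethyl group therefore stands on the carbon attached to the ring oxygen, and the methyl groups stand on the carbon attached to the carbonyl carbon.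

Two bonds break in this step, C8-C7 and C9-O4, and they are opposite edges of the ring. C8-C9 rises to a double bond, and O4-C7 rises to a double bond. The new double bond of `C[C:8](C)=[CH:9]C(F)(F)F` joins the dimethyl-substituted C8 to C9, and the configuration drawn at C9 has no counterpart in this alkene. C7 is the central atom of `O=[C:7]=[O:4]`, with its carbonyl oxygen on one side and O4 on the other.

Gas phase, electronic energies, barriers from the reactant at its lowest located minimum; the geometries come from B3LYP-D3(BJ)/def2-SVP. The barrier of this step: 44.1 kcal/mol at B3LYP-D3(BJ)/def2-SVP; 49.1 kcal/mol at ωB97M-V/def2-TZVP; the move, +5.0 kcal/mol. Its class, 166 steps computed alike, has a median of +6.4 kcal/mol for that change, with eight of ten from +4.3 kcal/mol to +8.0 kcal/mol: this step lies inside that span. For a next step of this class computed alike: add the class's median to the barrier at B3LYP-D3(BJ)/def2-SVP and allow for 2.1 kcal/mol: so near the sum came to the barrier at ωB97M-V/def2-TZVP in eight of ten or more of these steps. Held against this step: the sum, 50.5 kcal/mol, lies 1.4 kcal/mol from the barrier at ωB97M-V/def2-TZVP, 49.1 kcal/mol: inside the allowance.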